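`[CH2:3]=[N+:9]=[N-:2].CCN(C)[C:8]#[N:5]>>CCN(C)[C:8]1=[N:5][N:2]=[N:9][CH2:3]1`

`C[CH:3]=[N+:9]=[N-:2].CCN(C)[C:8]#[N:5]>>CCN(C)[C:8]1=[N:5][N:2]=[N:9][C@H:3]1C`

The pair shown is made of two reactions of a single class: from left to right as drawn, a 1,3-dipolar cycloaddition of a diazo compound to a cyano group each time.

The single change between the two structures is on C3: in the hydrogen member C3 carries two hydrogens, in the methyl member one hydrogen and a methyl group. On the left-hand side of each reaction stand two molecules. One is the diazo compound, a chain of C3, N9 and N2 with a formal plus on N9 and a formal minus on N2. The other is the same in both members: a cyano group, C8 triple-bonded to N5, with C8 joined to an amine nitrogen that bears an ethyl and a methyl group. On the right-hand side stands one molecule, a ring of five atoms: C3, C8, N5, N2 and N9. The formal charges are gone. Two bonds are new, C3-C8 and N2-N5, and no bond is lost outright. C3-N9 is double on the left and single on the right; C8-N5 is triple on the left and double on the right. The changed group stands directly on C3, an atom whose bonds change, on both sides of the methyl member.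

In the solvent model no structure is relaxed again: reactants and products stand as optimised in the gas phase; only the medium changes; the reaction energies stay electronic and at B3LYP-D3(BJ)/def2-SVP; two reaction energies within 1.0 kcal/mol of each other are too close to call; otherwise the more negative one is named as the lower; right-hand side less left-hand side, taken between the separate, relaxed molecules of the two sides: that is either member's reaction energy.

For the reaction energy in the gas phase the calculation returns -24.5 kcal/mol for the hydrogen member and -25.6 kcal/mol for the methyl member: the methyl member is lower in reaction energy by 1.1 kcal/mol.

The reaction energies in a conductor-like polarizable continuum model of acetonitrile are -27.0 kcal/mol (the hydrogen member) and -27.7 kcal/mol (the methyl member): too close to call, the difference being 0.7 kcal/mol.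

The methyl member's reaction energy less the hydrogen member's equals the energy of an exchange on paper, in which the methyl member's reaction runs forwards and the hydrogen member's backwards.

The hydrogen member's reaction energy shifts by -2.5 kcal/mol between the gas phase and the conductor-like model of acetonitrile; the methyl member's shifts by -2.1 kcal/mol; the difference was -1.1 kcal/mol and becomes -0.7 kcal/mol: a change of 0.4 kcal/mol.

For 47 pairs from 39 reactions of the class, one reaction energy shifts by 1.5 kcal/mol and a pair's difference by 1.0 kcal/mol (median sizes); in eight pairs out of ten the difference changes by 2.3 kcal/mol at most; a lower member is named in the gas phase in 38 pairs; in the conductor-like model of acetonitrile that member stays lower in 26, gives way in 1, and the call is too close in 11; this pair was itself counted.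

Looking ahead to the next pair of this class, estimate the difference in the conductor-like model of acetonitrile by the one in the gas phase; eight times out of ten the two lie within 2.3 kcal/mol; the lower member stays the lower in 26 of 38 pairs that can be ranked; single reaction energies are shifted more, but less than twice as much: 1.5 kcal/mol against 1.0 kcal/mol in the median; the 2.3 kcal/mol reflects how the differences scatter, not how accurate the continuum model is.

The rule, applied to this pair, misses by 0.4 kcal/mol, within the 2.3 kcal/mol allowed; in the gas phase the lower reaction energy belongs to the methyl member; in the conductor-like model of acetonitrile the call is too close.

How often such an estimate holds was counted on some computed cases of the class; for further cases it may hold less often.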